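Four bonds have to be made or broken in `[CH3:1][OH:7].C1CC([C:3](C2CC2)=[O:2])C1>>[CH2:1]=[O:7].C1CC([C@H:3](C2CC2)[OH:2])C1`: H1-C3 and H7-O2 form, H1-C1 and O7-H7 break. Take the two sides one molecule at a time. On the left stand methanol, `CO`, and a ketone, `O=C(C1CCC1)C1CC1`. On the right stand formaldehyde, `C=O`, and a secondary alcohol, `O[C@H](C1CCC1)C1CC1`. As drawn, from left to right, this step is an uncatalysed transfer of two hydrogens from an alcohol to a carbonyl group.

I start with the alcohol partner, the plain end of this scheme. C1 is the methanol carbon. It carries three hydrogens, H1 among them, and it is bonded to O7. O7 carries H7. That is the whole molecule: one carbon and one oxygen, with no substituent on either atom.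

The ketone partner has all the carbon framework. C3 is the carbonyl carbon, double-bonded to O2, and it carries no hydrogen. Its two other bonds go to ring groups, a cyclobutyl group and a cyclopropyl group. Each ring is attached to C3 through a ring carbon that bears one hydrogen. The cyclobutyl ring has four carbons and the cyclopropyl ring has three. O2 is bonded to C3 alone.

Now I follow the two hydrogens by their labels. H1 sits on C1 on the left and on C3 on the right: H1-C1 breaks and H1-C3 forms. H7 sits on O7 on the left and on O2 on the right: O7-H7 breaks and H7-O2 forms. The methanol gives up one hydrogen from carbon and one from oxygen, and the ketone takes one on carbon and one on oxygen.

Two further bonds change without being made or broken. C1-O7 rises to a double bond, and C3-O2 drops to a single bond. Every carbon-carbon bond stays as drawn, and both rings come through intact.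

The end structures read plainly. C1 keeps two hydrogens and O7 keeps none. C3 now bears four different groups: hydrogen, hydroxyl, cyclobutyl and cyclopropyl. The product is drawn as one of its two mirror forms.

A bond's progress is the share made of its change in Wiberg bond order from end to end of the path; the energies, electronic, in the gas phase, at B3LYP-D3(BJ)/def2-SVP, count from the complex of the two partners. The step has a barrier of 36.2 kcal/mol and a reaction energy of +15.6 kcal/mol. The saddle point has H1-C3 at 1.35 Å (bond order 0.45), H7-O2 at 1.13 Å (bond order 0.51), H1-C1 at 1.34 Å (bond order 0.48) and O7-H7 at 1.27 Å (bond order 0.36). There the four forming and breaking bonds have come 54% of their way on the mean; in its class, 40 steps computed alike, the median is 51% and eight of ten lie between 47% and 54%: this step lies at the upper edge of that span, within a point of its end. Of these steps the half with a reaction energy of +5.8 kcal/mol or under has its saddle points at a median of 50%, the other half at 53%: in this class the bonds have come less far at the saddle points of the less uphill steps; this step is of the more uphill half. Beside two other classes computed alike, from the most downhill on, each with its median reaction energy and the median of how far the bonds have come at its saddle points: 44 steps of the kind a ring closure of an N-acyl nitrile imine to a 1,3,4-oxadiazole: -31.9 kcal/mol, 16%; 245 steps of the kind a [2+2] cycloaddition of two ketenes to a 4-alkylidene beta-lactone (the diketene type): -30.7 kcal/mol, 33%; this step's own class, 40 steps: +5.8 kcal/mol, 51%. Within 4 points of the median of this step's class: there lie eight of ten or more of its steps, and so much a next step of the class has to allow for; less far the less uphill that next step is. At the more reliable ωB97M-V/def2-TZVP the median reaction energy for the ring closure of an N-acyl nitrile imine to a 1,3,4-oxadiazole would be about -41 kcal/mol in place of -31.9 kcal/mol.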